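`OO[C:3]1([OH:4])C[CH2:7]1.[O:1]=[CH2:2]`

Six atoms make up the ring in which the bonds change: O1 and C2 of the aldehyde, then H4, O4, C3 and C7 of its partner. The two molecules are `OO[C:3]1([OH:4])C[CH2:7]1` and `[O:1]=[CH2:2]`, and the whole change is `OO[C:3]1([OH:4])C[CH2:7]1.[O:1]=[CH2:2]>>OO[C:3](C[CH2:7][O:1][CH3:2])=[O:4]`.

What is bonded to what at the start? C3 is a carbon of a three-membered ring. It carries a hydroperoxy group and the hydroxyl oxygen O4, which holds H4. C7 is a methylene carbon of the same small ring, joined directly to C3. In the other molecule O1 is doubly bonded to the methylene carbon C2.

What has to happen to reach `OO[C:3](C[CH2:7][O:1][CH3:2])=[O:4]`? Two bonds form and two break. C2-H4 forms, which turns C2 into a methyl carbon. C7-O1 forms, giving an ether link. O4-H4 breaks, and C7-C3 breaks, which opens the three-membered ring. Going by the drawn structures, C3-O4 rises to a double bond and C2-O1 drops to a single bond. The product is an open chain with a peroxy acid group at C3 and a methoxy group at C7.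

Several things are open. Where on the path does the transition state lie? How high is it? Does the hydrogen leave O4 as fast as it arrives at C2? Does the opening of the small ring keep pace with the closing of the ether link?

Two conventions come before any value. On the energies, barriers are counted from the complex of the two partners; unless something else is named they are given in electronic energy, in the gas phase, at B3LYP-D3(BJ)/def2-SVP. On the bonds, by bond order is meant the Wiberg bond order in the IAO basis, by charge the IAO charge.

Where is the top of the path? In the calculation the transition state comes at 34% of the stretch of the path in which the bonds change. The things to look at there are the place of H4 between O4 and C2, and the place of C7 between C3 and O1: 34% into the stretch of the path in which the bonds change, the electronic energy at B3LYP-D3(BJ)/def2-SVP in the gas phase stands at 60.6 kcal/mol above the complex of the two partners; C2-H4 is 1.32 Å long (bond order 0.44), C7-O1 is 2.23 Å long (0.34), O4-H4 is 1.25 Å long (0.41), C7-C3 is 1.99 Å long (0.40).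

How is that position to be judged? Judged by how far the bond changes have come, the transition state is central.

What of the hydrogen at that point? O4-H4 and C2-H4 are about equally far along at the transition state.

And the carbon C7, which exchanges one neighbour for another? C7-C3 is further along than C7-O1 at the transition state.

Does the path pause anywhere between the two ends? Computed along its whole length, the path has a single stage.

How high is the climb? The saddle point corresponds to a barrier of 60.6 kcal/mol in electronic energy above the complex of the two partners at B3LYP-D3(BJ)/def2-SVP in the gas phase. Single-point energies on the same geometries give a barrier of 71.6 kcal/mol in electronic energy above the complex of the two partners at ωB97M-V/def2-TZVP//B3LYP-D3(BJ)/def2-SVP in the gas phase.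

What remains to be done on the product side? The distances to watch now are those around C7, together with what is left between O4 and H4: 74% into the stretch of the path in which the bonds change, the electronic energy at B3LYP-D3(BJ)/def2-SVP in the gas phase stands at 34.7 kcal/mol above the complex of the two partners; C2-H4 is 1.10 Å long (bond order 0.88), C7-O1 is 1.97 Å long (0.78), O4-H4 is 1.75 Å long (0.05), C7-C3 is 2.20 Å long (0.07).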